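In `Cl[C:5]#[N+:1][N-:8]c1ccccc1.CCO[C:6]#[CH:9]>>CCO[c:6]1[c:5](Cl)[n:1][n:8](-c2ccccc2)[cH:9]1`, two bonds have to be made, C5-C6 and N8-C9, and the count of bonds to break is zero. The step drawn here, read from left to right, is a 1,3-dipolar cycloaddition of a nitrile imine to an alkyne.

Take nothing on trust and check the drawing atom by atom. In `Cl[C:5]#[N+:1][N-:8]c1ccccc1` the chain runs from the chlorine through C5 and N1 to N8. C5 is tied to N1 by a triple bond, N1 carries the formal positive charge, and N8 carries the formal negative charge and the phenyl ring. In `CCO[C:6]#[CH:9]` the triple bond runs between C6 and C9: C6 bears the ethoxy oxygen and C9 bears the hydrogen. The labels pair the ends: C5 goes to C6, and N8 goes to C9. Now check the right-hand side, `CCO[c:6]1[c:5](Cl)[n:1][n:8](-c2ccccc2)[cH:9]1`, where a ring of five atoms runs C6, C5, N1, N8, C9 and back to C6. The chlorine stays on C5, the ethoxy oxygen on C6, the phenyl ring on N8 and the hydrogen on C9.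

All of this is bookkeeping, and a drawing carries no energies and no bond orders. For those the calculation has to speak, and its terms come now. For the energies, the setting, unless another is named: electronic energy, B3LYP-D3(BJ)/def2-SVP, the gas phase, with a barrier measured from the complex of the two partners. For the bonds, bond orders are Wiberg bond orders in the IAO basis and charges are IAO charges.

Where, then, does the transition state lie? The transition state is reached at 17% of the stretch of the path in which the bonds change.

How far apart stand C5 and C6 there, and N8 and C9? At 17% of the stretch of the path in which the bonds change, the electronic energy at B3LYP-D3(BJ)/def2-SVP in the gas phase is 8.6 kcal/mol above the complex of the two partners, with C5-C6 at 2.33 Å (bond order 0.18), N8-C9 at 2.61 Å (0.13).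

And how high is the climb, at each of two levels? The calculation gives an 8.6 kcal/mol barrier at B3LYP-D3(BJ)/def2-SVP in the gas phase, in electronic energy, above the complex of the two partners, and right beside it stands a 10.3 kcal/mol barrier at ωB97M-V/def2-TZVP//B3LYP-D3(BJ)/def2-SVP in the gas phase, in electronic energy, above the complex of the two partners.

How far have C5-C6 and N8-C9 changed in bond order at that saddle point? At the transition state the two forming bonds stand, on average, at 13% of their change in bond order; under 40% counts as early and over 60% as late, so it is early; the per cent of the stretch measures something else, the place on the way. Along the path the bonds change in one stage.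

Then how do C5-C6 and N8-C9 stand, once the stretch has run on? At 97% of the stretch of the path in which the bonds change, the electronic energy at B3LYP-D3(BJ)/def2-SVP in the gas phase is 80.3 kcal/mol below the complex of the two partners, with C5-C6 at 1.46 Å (bond order 1.15), N8-C9 at 1.49 Å (1.11).

The point at 97% of that stretch is not the path's end: its energy stands 28.9 kcal/mol above the minimum at the product end of the path.

The calculation puts the whole step at a reaction energy of -109.2 kcal/mol at B3LYP-D3(BJ)/def2-SVP in the gas phase, in electronic energy, between the minima at the two ends of the path.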